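Let us put the reaction on the board as drawn: `Fc1cccc([N:6]=[N+:2]=[N-:3])c1.FC(F)(F)OC[C:7]#[CH:9]>>Fc1cccc(-[n:6]2[n:2][n:3][c:7](COC(F)(F)F)[cH:9]2)c1`. We begin with what sits on the reacting atoms. The azide is a chain of three nitrogens, N6, N2 and N3. N6 is the end that carries the aryl ring, a benzene ring with a fluorine meta to that nitrogen. N2 in the middle bears the formal positive charge, and N3 at the free end bears the formal negative charge and has no substituent. On the other partner we have a terminal alkyne: C9 carries only its hydrogen, and C7 carries a methylene group, which leads on through an oxygen to the trifluoromethyl group. So each partner has one substituted end, N6 in the azide and C7 in the alkyne, and one bare end, N3 and C9.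

Now we read across the arrow. In the product N6 is bonded to C9 and N3 is bonded to C7, so the substituted nitrogen meets the bare carbon and the bare nitrogen meets the substituted carbon. N6-C9 forms, and N3-C7 forms. The ring in the drawn product has five members, three nitrogens and two carbons. As drawn, from left to right, this step is a 1,3-dipolar cycloaddition of an azide to an alkyne.

Two conventions go up in the corner of the board. Unless the sentence names something else, read every energy as electronic energy at B3LYP-D3(BJ)/def2-SVP in the gas phase and every barrier as measured from the complex of the two partners. Charges are IAO charges and bond orders are Wiberg bond orders in the IAO basis.

We have two pairs of atoms to watch, N6 with C9 and N3 with C7. At a point on the climb, how far apart do they stand, and at what energy? The point at 25% of the stretch of the path in which the bonds change has an electronic energy at B3LYP-D3(BJ)/def2-SVP in the gas phase of 16.8 kcal/mol above the complex of the two partners, with 2.26 Å for N6-C9 (bond order 0.20), 2.27 Å for N3-C7 (0.21). Where, then, does the transition state lie on that stretch? 32% of the stretch of the path in which the bonds change lies before the transition state. How high is the saddle point? The calculation gives a 17.4 kcal/mol barrier above the complex of the two partners, in electronic energy at B3LYP-D3(BJ)/def2-SVP in the gas phase. Beside it we write a 21.7 kcal/mol barrier above the complex of the two partners, in electronic energy at ωB97M-V/def2-TZVP//B3LYP-D3(BJ)/def2-SVP in the gas phase. How far have the two forming bonds come at the transition state? Early or late is judged here by the bond orders: on average the two forming bonds have come 22% of their way at the transition state (early under 40%, late over 60%), which makes it early; the place on the way, in per cent of the stretch, is a second measure. Along the path the bonds change in one stage.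

Beyond the saddle point we read N6-C9 and N3-C7 again, with the energy beside them. The point at 76% of the stretch of the path in which the bonds change has an electronic energy at B3LYP-D3(BJ)/def2-SVP in the gas phase of 16.4 kcal/mol below the complex of the two partners, with 1.74 Å for N6-C9 (bond order 0.89), 1.59 Å for N3-C7 (0.99). At 76% of that stretch the path is not yet at its end: the energy there lies 52.5 kcal/mol above the minimum at the product end of the path. The calculation finds a reaction energy that comes to -68.9 kcal/mol between the minima at the two ends of the path, in electronic energy at B3LYP-D3(BJ)/def2-SVP in the gas phase.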